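The drawing `C[C:8](C#N)=[CH2:6].C[O:9][CH3:1]>>C[O:9][C:8](C)(C#N)[CH2:6][CH3:1]` puts a cyano group and a methyl group on C8, the inner carbon of the alkene in methacrylonitrile, while its neighbour C6 is a plain methylene end with two hydrogens. The partner is dimethyl ether, whose oxygen O9 carries two methyl groups, one of them C1. Sorted by what happens to the bonds, this step stands with steps that start from two molecules, from a public data set, recomputed alike, in which likewise a carbon-carbon bond forms, a carbon-oxygen bond forms, a carbon-oxygen bond breaks and a carbon-carbon double bond becomes a single bond. Membership goes by the changing bonds and by which of them share an atom, not by what else the molecules bear; the largest member has 10 non-hydrogen atoms. In this step the ether is split across the alkene. C1-O9 breaks, which takes the methyl carbon C1 off the oxygen. C1 bonds to the methylene end, and the new bond is C1-C6. O9, with its remaining methyl group, bonds to C8, and the new bond is O9-C8. C8-C6 drops to a single bond. At the saddle point the atoms C1, C6, C8 and O9 form a ring of four atoms. New in the product `[CH3:1][CH2:6][C:8](C)(C#N)[O:9]C` are a methoxy group on C8, which now bears that oxygen, the cyano group, the methyl group and C6, and an ethyl group made up of C6 and C1. Both barriers are electronic energies in the gas phase, counted from the separated molecules, on geometries from B3LYP-D3(BJ)/def2-SVP. From B3LYP/def2-SVP to B3LYP-D3(BJ)/def2-SVP this step's barrier goes from 84.4 kcal/mol to 78.3 kcal/mol: by -6.1 kcal/mol. Its class, 179 steps computed alike, has a median of -6.4 kcal/mol for that change, with eight of ten from -8.1 kcal/mol to -5.2 kcal/mol: this step lies inside that span. Take the barrier at B3LYP/def2-SVP of a next step computed alike and add the median of its class; the barrier at B3LYP-D3(BJ)/def2-SVP should lie within 1.7 kcal/mol of that: it held in eight of ten or more of these steps. This step's own barriers, 84.4 kcal/mol at B3LYP/def2-SVP and 78.3 kcal/mol at B3LYP-D3(BJ)/def2-SVP, differ by 6.1 kcal/mol; the class's median added gives a sum of 78.0 kcal/mol, 0.3 kcal/mol away: within the allowance. This step belongs to the 179 steps counted.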